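Nothing here is taken on trust; begin with the drawing: `CC(=O)[C:9](C)=[N+:7]=[N-:8].c1cc([C:4]#[CH:1])ccn1>>CC(=O)[C@:9]1(C)[N:7]=[N:8][C:4](c2ccncc2)=[CH:1]1`. On the left, C9 carries a methyl group and an acetyl group, and C9 is bonded to N7, which is bonded to the terminal N8. N7 bears the formal plus charge and N8 the formal minus charge. In the alkyne, C1 carries a hydrogen, and C4 carries a pyridine ring, joined through the ring carbon opposite the ring nitrogen. Two bonds form, C9-C1 and N8-C4. Check the pairing against the labels: each new bond joins one end of the diazo unit to one end of the triple bond, and the other pairing, C9 to C4 and N8 to C1, is absent from this drawing. C9-N7 drops to a single bond. C1-C4 is drawn triple on the left and double on the right, and N7-N8 is drawn double on both sides. The product is drawn with a five-membered ring running through C9, N7, N8, C4 and C1, and it carries no formal charges. C9 keeps its methyl group and its acetyl group, and the pyridine ring stays on C4.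

As drawn, from left to right, this step is a 1,3-dipolar cycloaddition of a diazo compound to an alkyne.

Numbers need their terms: energies are given in electronic energy at B3LYP-D3(BJ)/def2-SVP in the gas phase, unless something else is named, and a barrier is counted from the complex of the two partners. Bond orders need theirs too: the charges are IAO charges and the bond orders are of Wiberg's kind, in the IAO basis.

How far apart do C9 and C1 stand, and N8 and C4, near the start of the stretch in which the bonds change? At 3% of the stretch of the path in which the bonds change the electronic energy at B3LYP-D3(BJ)/def2-SVP in the gas phase is 12.0 kcal/mol above the complex of the two partners, with C9-C1 at 2.48 Å (bond order 0.08), N8-C4 at 2.66 Å (0.05).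

Where does the transition state lie? The transition state lies at 31% of the stretch of the path in which the bonds change. What do C9-C1 and N8-C4 show there? At 31% of the stretch of the path in which the bonds change the electronic energy at B3LYP-D3(BJ)/def2-SVP in the gas phase is 19.6 kcal/mol above the complex of the two partners, with C9-C1 at 2.12 Å (bond order 0.35), N8-C4 at 2.39 Å (0.22). The point at 31% of that stretch is not the path's end: its energy stands 59.7 kcal/mol above the minimum at the product end of the path. The calculation gives a reaction energy of -40.1 kcal/mol in electronic energy between the minima at the two ends of the path at B3LYP-D3(BJ)/def2-SVP in the gas phase.

How high is the climb? The climb comes out as a barrier in electronic energy above the complex of the two partners at B3LYP-D3(BJ)/def2-SVP in the gas phase that comes to 19.6 kcal/mol. Beside it stands a barrier in electronic energy above the complex of the two partners at ωB97M-V/def2-TZVP//B3LYP-D3(BJ)/def2-SVP in the gas phase that comes to 21.2 kcal/mol.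

Now the two new bonds, C9-C1 and N8-C4. Do they change together, or one after the other? Along the path C9-C1 changes before N8-C4. At what place on the stretch is each of them half changed? C9-C1 is half changed at 40% of the stretch of the path in which the bonds change, and N8-C4 is half changed at 60% of that stretch. The path runs in one stage.

The transition state itself remains to be checked. How far have the bond changes come there? Judged by how far the bond changes have come at the transition state, 28% on average (under 40% early, over 60% late), the transition state is early; the per cent of the stretch says where it lies on the way, which is another measure.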